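`C[Si](C)(C)[N:5]=[N+:6]=[N-:8].COCC[C:4]#[CH:9]`

N5-C4 and N8-C9 are the two bonds we have to make, and we write them into the reaction on the board: `C[Si](C)(C)[N:5]=[N+:6]=[N-:8].COCC[C:4]#[CH:9]>>COCC[c:4]1[n:5]([Si](C)(C)C)[n:6][n:8][cH:9]1`. Nothing drawn on the left has to break outright. The connections C4-C9, N5-N6 and N6-N8 all remain, and they end up inside the new ring. N5 is the nitrogen that carries the trimethylsilyl group, and N8 is the terminal nitrogen of the azide. C4 is the inner carbon of the triple bond, the one that carries the chain, and C9 is the end that keeps its hydrogen. Closing both bonds links N5, N6, N8, C9 and C4 into a five-membered ring, and the chain stays on C4 in the product `COCCc1cnnn1[Si](C)(C)C`.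

Now the one change. The azide `C[Si](C)(C)N=[N+]=[N-]` is the same in both reactions. Its partner is `COCC[C:4]#[CH:9]` in the methoxymethyl member and `c1coc(C[C:4]#[CH:9])n1` in the oxazol-2-yl member. In each, a methylene hangs on C4. In the methoxymethyl member that methylene carries the methoxymethyl group. In the oxazol-2-yl member it carries the oxazole ring, through the ring carbon between oxygen and nitrogen. The changed group therefore stands on no atom that gains a bond, but on an atom next to one: the methylene lies between it and C4.

What does a change at that distance do to the barrier? Does anything reach the forming bonds? Where does the step end in each member?

Before any energy, let us agree on the setting, unless another is named: electronic energy, ωB97M-V/def2-TZVP//B3LYP-D3(BJ)/def2-SVP, the gas phase, with a barrier measured from the separated molecules. Across the pair, going from the methoxymethyl member to the oxazol-2-yl member lowers the barrier in electronic energy above the separated molecules at ωB97M-V/def2-TZVP//B3LYP-D3(BJ)/def2-SVP in the gas phase by 3.7 kcal/mol, from 23.2 kcal/mol to 19.5 kcal/mol.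

Now we look inside each transition state. Bond orders are Wiberg bond orders in the IAO basis and charges are IAO charges, at B3LYP-D3(BJ)/def2-SVP. The chain hangs on C4, and our questions start at N5-C4, the new bond at that carbon. How does it stand against N8-C9, at the other end of the triple bond? At the transition state of the methoxymethyl member, N8-C9 and N5-C4 are about equally far along. We move the pen to the other member and ask the same thing. N8-C9 and N5-C4 are about equally far along at the transition state of the oxazol-2-yl member.

Where on the path do these two saddle points stand? In the calculation, the transition state is early in both members. Next we line the two structures up atom by atom: the two members are about the same in the mean share of their change in bond order that the two forming bonds have made, the charge on N5, the charge on N8, the charge on C4, the charge on C9 and the synchronicity, all at the transition state.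

Where does each member end once the ring has closed? The reaction energy in electronic energy between the separate, relaxed molecules of the two sides at ωB97M-V/def2-TZVP//B3LYP-D3(BJ)/def2-SVP in the gas phase for the methoxymethyl member, -67.9 kcal/mol, is higher than that for the oxazol-2-yl member, -69.8 kcal/mol.

We finish by setting the two barriers side by side once more: the barrier in electronic energy above the separated molecules at B3LYP-D3(BJ)/def2-SVP in the gas phase for the oxazol-2-yl member, 12.6 kcal/mol, is lower than that for the methoxymethyl member, 16.4 kcal/mol.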